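How far along its path from the reactants to the product does the saddle point of this step lie, and where does that place the step among the others of its class?

At the reactant end of the path, before any bond has started to change, there are two separate molecules, and every atom of both is found again in the one product. The step as drawn is `c1ccc(C/[CH:9]=[S+:4]/[O-:6])cc1.FC(F)(F)[C:5]#[CH:3]>>FC(F)(F)[C:5]1=[CH:3][O:6][S:4][C@@H:9]1Cc1ccccc1`. As drawn, from left to right, this step is a 1,3-dipolar cycloaddition of a sulfine (a thiocarbonyl oxide) to an alkyne.

The sulfine `[O-:6]/[S+:4]=[CH:9]/Cc1ccccc1` offers a unit of three atoms, C9, S4 and O6. C9 is drawn with a double bond to S4, and S4 with a single bond to O6. The formal positive charge stands on S4 and the formal negative charge on O6. C9 carries one hydrogen and a benzyl group, which is a methylene carbon joined to a phenyl ring. S4 and O6 carry nothing else.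

The alkyne `[CH:3]#[C:5]C(F)(F)F` offers a unit of two atoms, C5 and C3, joined by a triple bond. C5 carries the trifluoromethyl group and C3 carries one hydrogen, so the alkyne is terminal and its two carbons bear different groups. The three fluorine atoms stay on their own carbon throughout, and the phenyl ring takes part in none of the bonds that change.

The two outer atoms of the sulfine unit, C9 and O6, are the ones that meet the alkyne. C9 joins C5, the carbon with the trifluoromethyl group, and O6 joins C3, the carbon with the hydrogen. Thus two bonds form, C9-C5 and O6-C3. C9-S4 drops to a single bond. C5-C3, a triple bond in the alkyne, is a double bond in the product.

The product `FC(F)(F)[C:5]1=[CH:3][O:6][S:4][C@@H:9]1Cc1ccccc1` is drawn without formal charges. It has a five-membered ring that runs C5, C3, O6, S4, C9 and back to C5, with S4 and O6 as neighbours. In that ring C5 still bears the trifluoromethyl group and C3 its hydrogen. C9 is now a stereocentre, bonded to S4, C5, its hydrogen and the benzyl group, and it is drawn with one configuration.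

At the saddle point the reacting atoms form a ring of five atoms, and the question is how far C9-C5 and O6-C3 have come there.

Counted from the complex of the two partners, the energies are electronic, at B3LYP-D3(BJ)/def2-SVP in the gas phase; how far a bond has come is measured by the share made of its change in Wiberg bond order from end to end of the path. 14.3 kcal/mol is the barrier, -65.8 kcal/mol the reaction energy. The saddle point in numbers: C9-C5 2.33 Å (bond order 0.28) and O6-C3 2.02 Å (bond order 0.36). The 405 steps of its class, computed alike, have a median of 30% for how far the two forming bonds have come at the saddle point, and eight of ten lie between 28% and 31%; here it is 29% on the mean: this step lies at the lower edge of that span. These steps split at their median reaction energy, -57.5 kcal/mol: the more downhill half has its saddle points at a median of 29%, the other half at 30%: in this class the two halves do not part clearly; this step is of the more downhill half. Beside two other classes computed alike, from the most downhill on, each with its median reaction energy and the median of how far the bonds have come at its saddle points: this step's class, 405 steps: -57.5 kcal/mol, 30%; a four-electron ring opening of a 2H-oxete, 209 steps: -27.6 kcal/mol, 48%; a loss of carbon monoxide from a pyrrole-2,3-dione to an imidoylketene, 49 steps: +39.7 kcal/mol, 75%. Oxidised sulfur needs a larger basis than def2-SVP. With the geometries unchanged, a better level, ωB97M-V/def2-TZVP, gives this step a barrier of 21.4 kcal/mol and a reaction energy of -55.6 kcal/mol. At ωB97M-V/def2-TZVP the median reaction energy for this step's class would be about -50 kcal/mol in place of -57.5 kcal/mol. At ωB97M-V/def2-TZVP the median reaction energy for the loss of carbon monoxide from a pyrrole-2,3-dione to an imidoylketene would be about +31 kcal/mol in place of +39.7 kcal/mol.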